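Question: for the step `[H]/[O+:2]=[C-:7]\[CH2:4][C:9](=O)OO>>O=[C:9](OO)[C:7]([OH:2])=[CH2:4]`, how high is the barrier at each of four levels, and how does each differ from the level at which the geometries were found?

C9-C7 forms and C9-C4 breaks. That is what the drawn structures demand. In the reactant `[H]/[O+:2]=[C-:7]\[CH2:4][C:9](=O)OO` the carbonyl carbon C9 of the peroxy acid group is bonded to the methylene carbon C4, and C4 is bonded to C7, which bears a formal negative charge and is doubly bonded to the positively charged O2. In the product `O=[C:9](OO)[C:7]([OH:2])=[CH2:4]` the peroxy acid group stands on C7. C7-O2 drops to a single bond, so that O2 becomes a plain hydroxyl oxygen, and C7-C4 rises to a double bond, which leaves C4 as a terminal methylene end. The formal charges are gone. The whole group therefore shifts from one carbon to its neighbour. At the saddle point the reacting atoms C9, C4 and C7 form a ring of three atoms.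

The saddle point and the minima on both sides of it were optimised at B3LYP-D3(BJ)/def2-SVP, and each further level is a single point on those geometries. What does the shift of the group cost, and what does each of the other levels make of it? As a convention, unless something else is named, an energy here is an electronic energy at B3LYP-D3(BJ)/def2-SVP in the gas phase, and a barrier is counted from the minimum at the reactant end of the path.

For the migration of C9, the barrier in electronic energy above the minimum at the reactant end of the path in the gas phase, always with the saddle point and the minima on both sides as optimised at B3LYP-D3(BJ)/def2-SVP, comes to 25.7 kcal/mol at B3LYP-D3(BJ)/def2-SVP, 25.2 kcal/mol at B3LYP/def2-SVP, 26.0 kcal/mol at M06-2X/def2-TZVP and 27.4 kcal/mol at ωB97M-V/def2-TZVP.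

The reaction energies come next. At the geometry's own level the step has a reaction energy of -45.7 kcal/mol in electronic energy between the minima at the two ends of the path at B3LYP-D3(BJ)/def2-SVP in the gas phase. Leaving out the dispersion term yields a reaction energy of -46.0 kcal/mol in electronic energy between the minima at the two ends of the path at B3LYP/def2-SVP//B3LYP-D3(BJ)/def2-SVP in the gas phase. The third level returns a reaction energy of -45.7 kcal/mol in electronic energy between the minima at the two ends of the path at M06-2X/def2-TZVP//B3LYP-D3(BJ)/def2-SVP in the gas phase. The fourth comes out with a reaction energy of -43.4 kcal/mol in electronic energy between the minima at the two ends of the path at ωB97M-V/def2-TZVP//B3LYP-D3(BJ)/def2-SVP in the gas phase.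

Now the shifts of the barrier against the geometry's own level, in the same order. Going from B3LYP-D3(BJ)/def2-SVP to B3LYP/def2-SVP//B3LYP-D3(BJ)/def2-SVP, in electronic energy in the gas phase, moves the barrier, counted from the minimum at the reactant end of the path, by 0.5 kcal/mol, which counts as about the same. Going from B3LYP-D3(BJ)/def2-SVP to M06-2X/def2-TZVP//B3LYP-D3(BJ)/def2-SVP, in electronic energy in the gas phase, moves the barrier, counted from the minimum at the reactant end of the path, by 0.3 kcal/mol, which counts as about the same. Going from B3LYP-D3(BJ)/def2-SVP to ωB97M-V/def2-TZVP//B3LYP-D3(BJ)/def2-SVP, in electronic energy in the gas phase, raises the barrier, counted from the minimum at the reactant end of the path, by 1.7 kcal/mol.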